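The bonds in `N#Cc1ccc(-[n:4]2[n:5][c:9](-c3ccccc3)[o:6][c:2]2=O)cc1>>N#Cc1ccc([N-:4][N+:5]#[C:9]c2ccccc2)cc1.O=[C:2]=[O:6]`: C9-O6 breaks and N4-C2 breaks, and no new bond forms between atoms that were unbonded. The starting molecule is neutral and holds one five-membered ring, which runs N4, N5, C9, O6, C2 and back to N4. Inside that ring, N5 and C9 are joined by a double bond as drawn. O6 is the ring oxygen, joined to both C9 and C2. C2 is a carbonyl carbon: it carries an oxygen outside the ring, double-bonded, and its ring neighbours are O6 and N4. Now the substituents. N4 bears a phenyl ring with a cyano group para to N4. C9 bears a plain phenyl ring. N5 has no substituent at all, only its two ring neighbours. With the ring cut at two places, one product is carbon dioxide, a small neutral molecule in which C2 holds its two oxygens and C2-O6 rises to a double bond. The other product is an open chain, with no ring left between N4 and C9: C9-N5 is drawn as a triple bond, N5 bears a formal positive charge and N4 a formal negative charge.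

As drawn, this reaction is a loss of carbon dioxide from a 1,3,4-oxadiazol-2(3H)-one to a nitrile imine; a card (the numbers of one class's reactions, counted together) of that class is counted over 33 such reactions that we have computed ourselves; without exception they start from a 1,3,4-oxadiazol-2(3H)-one with a methyl, phenyl or pentafluorophenyl group at position 5 and a carbon-bound group on the nitrogen at position 3. At ωB97M-V/def2-TZVP//B3LYP-D3(BJ)/def2-SVP in the gas phase, all energies are electronic; a barrier counts from the minimum at the reactant end of the path. The card's barriers: median 59.2 kcal/mol; eight in ten from 57.3 kcal/mol to 60.1 kcal/mol. How far the median of the others carries as an estimate, the members show: left out in turn and given it, they are missed by 0.9 kcal/mol on the mean; for 88% of them it lies within two kcal/mol. For this reaction the estimate, the median of the other members, is 59.2 kcal/mol. The barrier that the calculation finds for this reaction is 59.1 kcal/mol. This reaction's barrier falls inside the span of eight of ten of the card's barriers. The estimate stands 0.1 kcal/mol too high, which is smaller than the 0.9 kcal/mol that the card errs by on the mean. At the saddle point, the card has C9-O6 between 2.27 Å and 2.46 Å in eight of ten reactions and estimates 2.30 Å; calculated: 2.27 Å; the card has N4-C2 between 1.66 Å and 1.78 Å in eight of ten reactions and estimates 1.76 Å; calculated: 1.79 Å.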